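The reacting atoms of the step `CO[C:3]([O:8][C@@H:7](c1cccnc1)[CH:9]=[CH2:5])=[CH2:4]>>CO[C:3](=[O:8])[CH2:4][CH2:5]/[CH:9]=[CH:7]/c1cccnc1` can be read from the left-hand structure. C3 carries a methoxy group, is double-bonded to the methylene carbon C4 and is singly bonded to O8. O8 leads to C7, and C7 bears a hydrogen, a pyridine ring and a vinyl group made of C9 and C5. The right-hand structure shows what must change. C4-C5 forms and O8-C7 breaks. C3-O8 rises to a double bond, so C3 now belongs to an ester group that still holds the methoxy group. C7-C9 rises to a double bond, which stands next to the pyridine ring. C4-C3 and C9-C5 each drop to a single bond. The step drawn here, read from left to right, is a Claisen-type [3,3]-sigmatropic rearrangement of an allyl vinyl or allyl aryl ether, sulfide or amine. At the saddle point the reacting atoms C3, C4, C5, C9, C7 and O8 form a ring of six atoms, lying roughly as in the boat form of cyclohexane. That saddle point and the minima on both sides were optimised at B3LYP-D3(BJ)/def2-SVP in gas phase, and every other level here is a single point on those structures.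

How high does the saddle point stand above the reactant, and how much energy separates reactant and product? Unless something else is named, barriers are counted from the reactant at its lowest located minimum and given in electronic energy, in the gas phase, at B3LYP-D3(BJ)/def2-SVP. The calculation finds a barrier of 19.2 kcal/mol in electronic energy above the reactant at its lowest located minimum at B3LYP-D3(BJ)/def2-SVP in the gas phase. The whole step comes with a reaction energy of -39.0 kcal/mol in electronic energy between the reactant and the product, each at its lowest located minimum at B3LYP-D3(BJ)/def2-SVP in the gas phase.

What barrier and reaction energy does each other level give for these structures, and by how much does each barrier differ from the value at the geometry's own level? The first single point yields a barrier of 19.1 kcal/mol in electronic energy above the reactant at its lowest located minimum at B3LYP/6-31G(d)//B3LYP-D3(BJ)/def2-SVP in the gas phase. For the two ends of the step it yields a reaction energy of -43.1 kcal/mol in electronic energy between the reactant and the product, each at its lowest located minimum at B3LYP/6-31G(d)//B3LYP-D3(BJ)/def2-SVP in the gas phase. In electronic energy in the gas phase, the change from B3LYP-D3(BJ)/def2-SVP to B3LYP/6-31G(d)//B3LYP-D3(BJ)/def2-SVP moves the barrier, counted from the reactant at its lowest located minimum, by 0.1 kcal/mol: the two values count as about the same.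

Another functional on the basis set of the geometry's own level comes next. It yields a barrier of 22.6 kcal/mol in electronic energy above the reactant at its lowest located minimum at PBE0-D3(BJ)/def2-SVP//B3LYP-D3(BJ)/def2-SVP in the gas phase. The two ends of the step are then separated by a reaction energy of -40.7 kcal/mol in electronic energy between the reactant and the product, each at its lowest located minimum at PBE0-D3(BJ)/def2-SVP//B3LYP-D3(BJ)/def2-SVP in the gas phase. In electronic energy in the gas phase, the change from B3LYP-D3(BJ)/def2-SVP to PBE0-D3(BJ)/def2-SVP//B3LYP-D3(BJ)/def2-SVP raises the barrier, counted from the reactant at its lowest located minimum, by 3.4 kcal/mol.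

Two levels remain, and they share a basis set that differs from the one used for the geometries. The first of these single points brings a barrier of 26.0 kcal/mol in electronic energy above the reactant at its lowest located minimum at M06-2X/def2-TZVP//B3LYP-D3(BJ)/def2-SVP in the gas phase. Its figure for the two ends is a reaction energy of -36.6 kcal/mol in electronic energy between the reactant and the product, each at its lowest located minimum at M06-2X/def2-TZVP//B3LYP-D3(BJ)/def2-SVP in the gas phase. In electronic energy in the gas phase, the change from B3LYP-D3(BJ)/def2-SVP to M06-2X/def2-TZVP//B3LYP-D3(BJ)/def2-SVP raises the barrier, counted from the reactant at its lowest located minimum, by 6.8 kcal/mol.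

The last single point brings a barrier of 25.2 kcal/mol in electronic energy above the reactant at its lowest located minimum at ωB97M-V/def2-TZVP//B3LYP-D3(BJ)/def2-SVP in the gas phase. For the two ends it brings a reaction energy of -37.8 kcal/mol in electronic energy between the reactant and the product, each at its lowest located minimum at ωB97M-V/def2-TZVP//B3LYP-D3(BJ)/def2-SVP in the gas phase. In electronic energy in the gas phase, the change from B3LYP-D3(BJ)/def2-SVP to ωB97M-V/def2-TZVP//B3LYP-D3(BJ)/def2-SVP raises the barrier, counted from the reactant at its lowest located minimum, by 6.0 kcal/mol.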